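The forecaster thought at once of a backside displacement at a primary carbon. Let us put the structures on the board before we follow it: partner A is `[F-:1]`, which bears F1, and partner B is `COC[CH2:6][Br:2]`, which bears Br2 and C6. The labelled reaction is `[F-:1].COC[CH2:6][Br:2]>>COC[CH2:6][F:1].[Br-:2]`. From the drawing we read that F1-C6 forms and C6-Br2 breaks. C6 is a methylene carbon, and a second methylene group stands between it and the ether oxygen.

Now the reasoning, made from the structures alone. The forecaster reasoned that the ether oxygen could offer only an inductive pull on C6, and it thought that no participation of the oxygen would change the mechanism. It expected a weak contact within the complex to settle the reactant side a little, which should push the climb up when it is counted from that complex. The forecaster judged the anion to be a strong but small and hard nucleophile that would pay a price for shedding its surroundings, and it judged the leaving group to be a good one. Counting from the complex should, it argued, make the barrier larger than one counted from the free partners. On geometry, the forecaster pictured a carbon-bromine bond already stretched and a carbon-fluorine contact still much longer than a finished bond. It reasoned that a strong bond would replace a weaker one, so that the saddle point should lie on the reactant side.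

We turn to the calculation, and we start with geometry. For the incoming atom the optimised saddle point has an F1-C6 distance of 2.10 Å at the transition state, set against an F1-C6 distance of 1.41 Å at the product end of the path. The blind forecast of 2.00 Å for F1-C6 at the transition state came out 0.10 Å too short, which counts as a hit. For the leaving atom we find a C6-Br2 distance of 1.99 Å at the reactant end of the path, and then a C6-Br2 distance of 2.45 Å at the transition state. On that second length, the forecast of 2.40 Å for C6-Br2 came out 0.05 Å too short, which counts as a hit. The three atoms make an angle F1-C6-Br2 of 163° at the transition state.

Before we ask how far each bond has come, a word on terms: by bond order is meant the Wiberg bond order in the IAO basis, by charge the IAO charge, at B3LYP-D3(BJ)/ma-def2-SVP (with p functions on hydrogen). The saddle point carries an F1-C6 bond order of 0.26 at the transition state and a C6-Br2 bond order of 0.52. In terms of progress, on average the two forming and breaking bonds stand at 38% of their change in bond order. Concerning where the saddle point lies along the path, the blind forecast that the transition state would be early holds: this is an early transition state.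

What remains is the height of the climb, and for that we fix our convention: unless something else is named, an energy here is an electronic energy at ωB97M-V/def2-TZVP on geometries from B3LYP-D3(BJ)/ma-def2-SVP (with p functions on hydrogen) in a conductor-like polarizable continuum model of acetonitrile, and a barrier is counted from the complex of the two partners; the geometries were optimised in that medium too. Across the whole path we get a -27.6 kcal/mol reaction energy in electronic energy between the minima at the two ends of the path at ωB97M-V/def2-TZVP//B3LYP-D3(BJ)/ma-def2-SVP (with p functions on hydrogen) in a conductor-like polarizable continuum model of acetonitrile. The climb itself comes out as a barrier in electronic energy above the complex of the two partners at ωB97M-V/def2-TZVP//B3LYP-D3(BJ)/ma-def2-SVP (with p functions on hydrogen) in a conductor-like polarizable continuum model of acetonitrile that comes to 11.4 kcal/mol. The blind forecast of 18.0 kcal/mol for the barrier in electronic energy above the complex of the two partners at ωB97M-V/def2-TZVP//B3LYP-D3(BJ)/ma-def2-SVP (with p functions on hydrogen) in a conductor-like polarizable continuum model of acetonitrile came out 6.6 kcal/mol too high.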